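`C/[N:5]=[CH:4]/[CH:8]=[C:3](/C(F)F)[O:9][SiH:1](C)C`

Question: with N5-Si1 to be made and O9-Si1 to be broken in `C/[N:5]=[CH:4]/[CH:8]=[C:3](/C(F)F)[O:9][SiH:1](C)C>>C[N:5](/[CH:4]=[CH:8]\[C:3](C(F)F)=[O:9])[SiH:1](C)C`, how high is the barrier of this step, and how far does that figure depend on the calculation behind it?

As drawn, from left to right, this step is a 1,5-shift of a silyl group from oxygen to nitrogen.

The reactant is an imine joined at C4 to a silyl enol ether. N5 is double-bonded to C4 and bears a methyl group; C4 and C8 each carry one hydrogen, and C8 is double-bonded to C3. C3 bears a difluoromethyl group and O9, which links it to Si1. Si1 carries one hydrogen and two methyl groups. As drawn, C4 and O9 stand cis across C8-C3.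

Along with the silyl transfer, N5-C4 drops to a single bond, C4-C8 rises to a double bond, C8-C3 drops to a single bond, and C3-O9 rises to a double bond. The product is an enaminone in which N5 bears the methyl group, C4 and Si1, and C3 is a ketone carbon bearing the difluoromethyl group, with N5 and C3 cis across C4-C8.

On geometries from B3LYP-D3(BJ)/def2-SVP throughout: electronic energies in the gas phase, with barriers from the reactant at its lowest located minimum. Between M06-2X/def2-TZVP and ωB97M-V/def2-TZVP this step's barrier moves by -1.3 kcal/mol: from 6.2 kcal/mol to 4.9 kcal/mol. The class's own record, 64 steps computed alike: a median move of -1.2 kcal/mol, eight of ten from -1.8 kcal/mol to -0.7 kcal/mol: this step lies inside that span. The barrier at ωB97M-V/def2-TZVP of a next step computed alike is estimated by its barrier at M06-2X/def2-TZVP with the class's median added, give or take 0.6 kcal/mol: it held in eight of ten or more of these steps. With nothing added this step's barriers at M06-2X/def2-TZVP and at ωB97M-V/def2-TZVP lie 1.3 kcal/mol apart; the sum with the median, 5.0 kcal/mol, is 0.1 kcal/mol off, within the allowance. This step is itself among the 64 steps counted.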